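Look with me at the reaction as drawn, and at the groups on and next to the reacting atoms: `C/[C:7](=[CH:1]/[C:5](c1ccco1)=[O:4])[O:9][SiH:2](C)C>>C[C:7](/[CH:1]=[C:5](/c1ccco1)[O:4][SiH:2](C)C)=[O:9]`. The step drawn here, read from left to right, is a 1,5-shift of a silyl group between the two oxygens of a silyl enol ether of a 1,3-dicarbonyl compound.

What sits on the silicon? Si2 carries one hydrogen and two methyl groups, and in the reactant it is bonded to O9. And on the carbon that holds O9? C7 carries a methyl group and is joined to C1 by a double bond, which makes O9 the oxygen of the enol ether. C1 bears one hydrogen and links C7 to C5. C5 carries the carbonyl oxygen O4 and a furan ring, attached through the ring carbon next to the ring oxygen. No bond of that five-membered ring changes in this step, and the same goes for the methyl groups and for the hydrogen on Si2.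

So you have a chain of five atoms, O9, C7, C1, C5 and O4, with the silicon on O9 at one end. Which bonds change along it? Take the silicon's two bonds to oxygen: O4-Si2 forms and O9-Si2 breaks. Now take the chain itself. C5-C1 rises to a double bond, and C7-O9 rises to a double bond. O4-C5 drops to a single bond, and C1-C7 drops to a single bond. What do you have in the product? The new enol ether has C5 bearing the furan ring and the silylated oxygen O4, and C7 is now a carbonyl carbon bearing O9 and its methyl group.

Geometries from B3LYP-D3(BJ)/def2-SVP; on them electronic energies in the gas phase, barriers from the reactant at its lowest located minimum. This step's barrier reads 7.6 kcal/mol at M06-2X/def2-TZVP and 6.4 kcal/mol at ωB97M-V/def2-TZVP, a move by -1.2 kcal/mol. The 96 steps of its class computed alike show -1.3 kcal/mol in the median for that change, eight of ten between -1.8 kcal/mol and -0.6 kcal/mol: this step lies inside that span. For a next step of this class computed alike: add the class's median to the barrier at M06-2X/def2-TZVP and allow for 0.7 kcal/mol: in eight of ten or more of these steps the sum lay that near the barrier at ωB97M-V/def2-TZVP. For this step too the sum came within the allowance: 6.3 kcal/mol, 0.1 kcal/mol from its barrier at ωB97M-V/def2-TZVP; with nothing added the two barriers lie 1.2 kcal/mol apart; this step is itself among the 96 steps counted.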